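Four bonds have to change in `COC(=O)C[C:4]1=[N:6][C@@H:3](C)[CH2:5]1>>COC(=O)C[C:4](/[N:6]=[CH:3]\C)=[CH2:5]`: C5-C3, C5-C4, N6-C3 and C4-N6. One of them, C5-C3, is actually broken, and no pair of atoms that was apart on the left ends up bonded on the right.

Start with the left side. C4, N6, C3 and C5 make up a four-membered ring, with a double bond between C4 and N6. C4 carries the side chain, a methylene group leading to the methyl ester. C3 carries a methyl group and one hydrogen, and it is a stereocentre. C5 is the ring methylene, bonded to both C3 and C4.

Now cut C5-C3. The ring is open, and what remains is a chain running C5, C4, N6, C3. The electrons of the broken bond and those of the ring double bond have to be shared out again along that chain. C5-C4 rises to a double bond, and C5 ends as a terminal methylene. N6-C3 rises to a double bond, and C3 ends as a carbon with one hydrogen and the methyl group, its stereocentre gone. C4-N6 drops to a single bond, and this link joins the two double bonds of the product through nitrogen. As drawn, C4 and the methyl group stand on the same side of the N6-C3 double bond.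

No hydrogen changes place: C5 carries two on both sides of the arrow, and C3 carries one. No bond of the ester group changes, and neither side has a formal charge. For a chemist, this is a plain ring opening of a small nitrogen ring to an open chain.

Energies are electronic, at B3LYP-D3(BJ)/def2-SVP; the barrier is counted from the minimum at the reactant end of the path; each number in a solvent rests on single points at the gas-phase geometries and is set against the gas phase; 0.5 kcal/mol or less counts as about the same.

In the calculation, the ring opening has a barrier of 37.9 kcal/mol in the gas phase.

The conductor-like model raises the barrier by 0.7 kcal/mol in acetonitrile and raises it by 0.4 kcal/mol in toluene: the second counts as about the same as in the gas phase.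

SMD raises the barrier by 1.6 kcal/mol in acetonitrile and raises it by 1.2 kcal/mol in toluene.

For acetonitrile SMD leaves the barrier 0.9 kcal/mol above the conductor-like model's, the larger of the two gaps between the models.

Charges are IAO charges.

The labelled atoms are the four ring atoms as drawn, C3, C4, C5 and N6, and at them C5-C3 breaks, C5-C4 and N6-C3 rise to double bonds, and C4-N6 drops to a single bond.

At the transition state the labelled atoms bear 0.11 e more charge, signs aside, than at the reactant end of the path.

Of every 100 steps computed alike whose labelled atoms bear over 0.10 e more charge, signs aside, at the transition state, acetonitrile in the conductor-like model lowers the barrier in 64, leaves it about the same in 21 and raises it in 15: this step is one of the 15 with the higher barrier; in SMD acetonitrile raises this step's barrier.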